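The question is which bonds change in the step `N#CC[C:8](=[CH2:5])[N-:2][N+:3]#[C:1]c1ccccc1>>N#CC[C:8]1=[N:2][N:3]=[C:1](c2ccccc2)[CH2:5]1` and how high its barrier is.

The bond to be made is C1-C5; no bond is lost outright, and three bonds change their order: N2-C8 rises to a double bond, C1-N3 goes from a triple to a double bond, and C8-C5 drops to a single bond. As drawn, from left to right, this step is a 1,5-electrocyclisation of an N-vinyl nitrile imine.

The reactant `[CH2:5]=[C:8](CC#N)[N-:2][N+:3]#[C:1]c1ccccc1` holds one ring, the phenyl ring, and this ring sits on C1. C1 is joined by a triple bond to N3, which bears the formal positive charge. N3 is singly bonded to N2, which bears the formal negative charge. N2 is attached to C8, a carbon without hydrogen that has two further partners: the methylene end C5, through a double bond, and the cyanomethyl group, a methylene carrying the cyano group. C1 and C5 stand at the two ends of a chain of five atoms, C1, N3, N2, C8, C5, so joining them closes a five-membered ring. The phenyl ring and the cyanomethyl group remain attached to the same atoms as drawn, and the triple bond of the cyano group is untouched.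

The product `N#CC[C:8]1=[N:2][N:3]=[C:1](c2ccccc2)[CH2:5]1` is neutral, and its new five-membered ring holds the two adjacent nitrogens. C1 now bears the phenyl ring, a double bond to N3 and the new bond to C5; C8 bears the cyanomethyl group and a double bond to N2; C5 is a ring methylene between them.

Both barriers are electronic energies in the gas phase, counted from the reactant at its lowest located minimum, on geometries from B3LYP-D3(BJ)/def2-SVP. 19.8 kcal/mol at M06-2X/def2-TZVP, 14.7 kcal/mol at ωB97M-V/def2-TZVP: this step's barrier moves by -5.1 kcal/mol between the two. The 52 steps of its class computed alike show -4.8 kcal/mol in the median for that change, eight of ten between -5.1 kcal/mol and -3.7 kcal/mol: this step lies at the lower edge of that span. The barrier at M06-2X/def2-TZVP with the class's median added came within 1.1 kcal/mol of the barrier at ωB97M-V/def2-TZVP in eight of ten or more of these steps: allow for as much on a next step of the class. On this step itself 19.8 kcal/mol with the median added gives 15.0 kcal/mol, 0.3 kcal/mol from the 14.7 kcal/mol at ωB97M-V/def2-TZVP: within that allowance; with nothing added the two barriers lie 5.1 kcal/mol apart; this step is itself among the 52 steps counted.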